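How high is the barrier for this step? I turn to the drawing. Here it is: `[Pd+:2](<-[P:3](C1CCCCC1)(C1CCCCC1)C1CCCCC1)([c:5]1cccnc1/C=C/S(c1ccc([O:7]C)cc1)(=O)=O)<-[OH:8][B-:4](O)([OH:1])[c:6]1ccc(cc1)F>>[Pd:2]([c:6]1ccc(cc1)F)([c:5]1c(nccc1)/C=C/S(c1ccc([O:7]C)cc1)(=O)=O)(<-[OH:8][B:4](O)[OH:1])<-[P:3](C1CCCCC1)(C1CCCCC1)C1CCCCC1`. The drawing shows a transmetalation from boron to palladium. I read the atoms one by one. Pd2 holds P3, C5 of a pyridine ring, and O8. P3 belongs to tricyclohexylphosphine. B4 carries O8, a plain hydroxyl, a hydroxyl with H1, and C6 of a fluorophenyl ring. The pyridine ring also bears an alkene chain ending in a sulfone, and the aryl ring on sulfur carries a methoxy group through O7. I ask what moves. C6 leaves B4 for Pd2. At the start C6 is bound to B4 and already reaches the fourth site on Pd2. I note the source of every value ahead. The source of both energies and geometries is the neural network potential OrbMol v2. A blind forecast comes first.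

The forecaster took the centre for a cationic square-planar palladium, with C6 already leaning into the site opposite the phosphine, and judged that little reorganisation was needed. The ring of palladium, O8, boron and C6 looked preformed, so the step seemed a slide of C6 between the two centres, with the aryl ring tilted out of the coordination plane at the top. The forecaster pictured the bond from C6 to boron as moderately stretched there and the bond from palladium to C6 as almost formed. The electron-poor fluoroaryl group seemed a weaker nucleophile and the strong phosphine opposite C6 seemed to disfavour a tight bond, which pushed the barrier up a little. The cationic metal and the preorganised contact pulled it back down. For the end, the forecaster saw a neutral boric acid held weakly through O8, charge separation gone, and a strong bond from metal to aryl in place of the bond from boron to aryl. The weak hold of O8 opposite C5 trimmed the gain, yet a clear exotherm still seemed likely.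

Now the calculation speaks. Barriers count from the starting minimum, in gas-phase electronic energy, except where stated. I find a saddle point 10.9 kcal/mol above the start in electronic energy. One initial conformer underlies the barrier. Beside it I write 10.2 kcal/mol as the free energy of activation at 298 K (low modes treated after Grimme). The guess of 10.0 kcal/mol for the barrier in electronic energy was 0.9 kcal/mol too low. The profile also holds 21.5 kcal/mol in electronic energy for the reverse step. The potential was trained to match ωB97M-V/def2-TZVPD. I turn to the atoms. Pd2-C6 moves from 2.34 Å before the step to 2.14 Å at the saddle point and to 2.04 Å after the step. On the forming bond at the saddle point the forecaster offered 2.22 Å, which is 0.08 Å too long. Before the step C6-B4 is 1.65 Å, at the transition state 2.00 Å. For the breaking bond at the transition state the guess came to 1.87 Å, 0.13 Å too short. At the transition state B4-O8 is 1.48 Å; it is 1.56 Å before the step and 1.40 Å after the step. Pd2-O8 passes from 2.16 Å before the step to 2.18 Å in the transition state. At the transition state Pd2-C5 comes to 1.98 Å; it is 1.97 Å before the step and 1.98 Å after the step. The angle C5-Pd2-O8 moves from 165° before the step to 164° in the transition state and to 171° after the step. At the transition state the four atoms on Pd2 pair off, C6 across from P3 and O8 across from C5. I follow the far end of the chain too. H1···O7 goes from 3.2 Å before the step to 3.1 Å at the transition state and to 2.0 Å after the step. Then I take the whole step. Counted from the start, the final form is 10.6 kcal/mol lower in electronic energy. In free energy at 298 K, end minus start is -9.7 kcal/mol. The guess for end minus start in electronic energy, -14.0 kcal/mol, proved 3.4 kcal/mol too low. I end with the scope of the search. No further arrangement of the groups round palladium was computed.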